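`CCC[CH2:5][CH2:4][O:6][C:1](SC)=[S:9]>>CCC[CH:5]=[CH2:4].CS[C:1](=[O:6])[SH:9]`

`CS[C:1](=[S:9])[O:6][CH2:4][CH2:5]CC#N>>CS[C:1]([SH:9])=[O:6].N#CC[CH:5]=[CH2:4]`

The pair shown is made of two reactions of a single class: each time, from left to right as drawn, a Chugaev elimination.

Same in both reactions: the reacting core. Each left-hand side is one molecule, in which a chain runs from C5 through C4 and O6 to C1. C1 holds S9 by a double bond and also carries a methylthio group, and H5 sits on C5. Each right-hand side is two molecules. One is an alkene with C5 and C4 as its double-bond carbons. The other is one and the same molecule for both members: C1 double-bonded to O6, with the former H5 now on S9.

Bond changes, for both members at once: H5-S9 forms, while H5-C5 and C4-O6 break. C5-C4 rises to a double bond, O6-C1 rises to a double bond, and C1-S9 drops to a single bond.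

The one changed group stands on C5, an atom whose bonds change: a propyl group in the propyl member, a cyanomethyl group in the cyanomethyl member. In the cyanomethyl member, a methylene carbon lies between the cyano group and C5. On the right-hand side, the group is on the alkene, still attached to C5.

Lower means further towards the negative; at 1.0 kcal/mol or less apart, two reaction energies are too close to call; the reaction energies compared come from the single level B3LYP-D3(BJ)/def2-SVP, for the gas phase; structures are not part of the comparison: reactants and products are those of B3LYP-D3(BJ)/def2-SVP, and so are the harmonic frequencies; right-hand side less left-hand side, taken between the separate, relaxed molecules of the two sides: that is either member's reaction energy; a molecule's zero-point-corrected energy takes in, beside the electronic energy, the energy that its harmonic vibrations keep at absolute zero.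

For the reaction energy in electronic energy the calculation returns 14.7 kcal/mol for the propyl member and 16.0 kcal/mol for the cyanomethyl member; the propyl member's reaction energy is the lower of the two, by 1.3 kcal/mol.

In the zero-point-corrected energy the reaction energy of the propyl member is 9.4 kcal/mol and that of the cyanomethyl member 10.6 kcal/mol, so that the propyl member lies 1.2 kcal/mol lower.

Subtracting the propyl member's reaction energy from the cyanomethyl member's gives the energy of a formal exchange: the cyanomethyl member's reaction forwards, the propyl member's backwards.

The step from electronic energy to the zero-point-corrected energy changes the reaction energy of the propyl member by -5.3 kcal/mol and that of the cyanomethyl member by -5.4 kcal/mol; that takes the difference from +1.3 kcal/mol to +1.2 kcal/mol: a change of 0.1 kcal/mol.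

Within the class (124 counted pairs from 141 reactions), a reaction energy shifts by 5.1 kcal/mol in the median, a difference by 0.2 kcal/mol (sizes only); eight in ten differences change by 0.4 kcal/mol at most; ranking is possible in electronic energy for 96 pairs: in the zero-point-corrected energy the ranking comes out the same in 94, opposite in none, too close to call in 2; this pair is one of the pairs counted for the class.

Given a further pair from this class, the difference in electronic energy serves as the estimate in the zero-point-corrected energy, to within 0.4 kcal/mol eight times out of ten; of the 96 ranked pairs the ranking survives in 94; single reaction energies are shifted at least twice as much, 5.1 kcal/mol against 0.2 kcal/mol in the median; the counts compare one setting with the other and give no verdict on the harmonic treatment.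

This pair's own difference changes by 0.1 kcal/mol between the two settings, within the rule's 0.4 kcal/mol; in electronic energy as in the zero-point-corrected energy, the lower reaction energy belongs to the propyl member.

How often such an estimate holds was counted on some computed cases of the class; for further cases it may hold less often.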